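Which bonds change between the named atoms of `C[N+:5](C)([O-:9])[CH2:8][CH2:6]C=O>>C[N:5](C)[OH:9].O=C[CH:6]=[CH2:8]`, and where does the barrier of this step stand in its class? In the reactant `C[N+:5](C)([O-:9])[CH2:8][CH2:6]C=O`, an amine oxide with an aldehyde group, N5 carries two methyl groups, the oxygen O9 and the methylene carbon C8, with a formal positive charge on N5 and a formal negative charge on O9. C8 is bonded to C6, which bears H6 and the aldehyde group. The step drawn here, read from left to right, is a Cope elimination. Hydrogen H6 passes from C6 to O9: the H6-C6 bond breaks and the H6-O9 bond forms. The C8-N5 bond breaks as well, which separates the molecule into two products. The C6-C8 bond rises to a double bond. The products are dimethylhydroxylamine `C[N:5](C)[OH:9]`, with N5 and O9 neutral, and propenal `[CH2:8]=[CH:6]C=O`, an aldehyde with a terminal methylene at C8. The barriers told here are electronic energies, all at B3LYP-D3(BJ)/def2-SVP; barriers are heights above the reactant at its lowest located minimum; no structure was relaxed in a solvent model: each such model acts on the gas-phase geometries as they are. This step's barrier is 6.1 kcal/mol in the gas phase and 7.4 kcal/mol in a conductor-like polarizable continuum model of toluene, a shift of +1.3 kcal/mol with the change of medium. Across the 73 steps counted in this class, the shifts centre on a median of +2.4 kcal/mol, with eight of ten inside +1.4 kcal/mol to +3.0 kcal/mol; this step belongs to those counted and lies below that span. With a further step of the class in view, the barrier in the gas phase plus 2.4 kcal/mol serves as the estimate of the one in the conductor-like model of toluene, plus or minus 1.0 kcal/mol (so far does the span reach from its median); that margin is on the change of medium alone. With this step's own numbers the rule reads 6.1 kcal/mol plus 2.4 kcal/mol, or 8.5 kcal/mol, while the conductor-like model of toluene gives 7.4 kcal/mol; the gap, 1.1 kcal/mol, lies outside the margin; with nothing added the gap would be 1.3 kcal/mol.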